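`n1c(ccc2ccccc21)-n1[n:6][c:2]([C:4](=[O:3])[NH:5][c:7]2ncc(Br)cc2Br)[cH:8]c1-c1ccc(cc1)C`

The part that moves is the bond C4-N5, between the carbonyl carbon and the amide nitrogen, and your question was how much energy that turn takes.

`n1c(ccc2ccccc21)-n1[n:6][c:2]([C:4](=[O:3])[NH:5][c:7]2ncc(Br)cc2Br)[cH:8]c1-c1ccc(cc1)C`

The motion is a rotation around the carbon-nitrogen bond of an N-aryl amide. C4 sits on C2 of the pyrazole ring, and N5 carries H5 and the dibromopyridyl ring through C7. The origin of the structures and energies is OrbMol v2, which is a neural network potential.

The forecaster, with only the drawing in hand, began from the sharing of the lone pair on N5 with the carbonyl, which gave the axis partial double-bond character, and reasoned that turning it would break that sharing and put the saddle point near a perpendicular geometry with N5 pyramidal. The electron-poor dibromopyridyl ring, twisted by its ortho bromine, seemed to compete only modestly for that lone pair, and the pyrazole on the carbonyl seemed to trim the sharing a little, so the forecaster pictured an anilide-like barrier. In the starting form H5 pointed toward the pyrazole and touched the lone pair of N6, perhaps the ring bromine too, and the loss of that attraction during the turn was counted as an addition to the barrier. In the final form H5 sat beside O3 and the pyridyl ring was pushed against the pyrazole, near N6 and the hydrogen on C8, so the forecaster judged that the ring had to twist out of plane. With the hydrogen contact gone, the lone pair of N6 facing the ring nitrogen or bromine, and the dipoles less well aligned, the end form looked clearly uphill. At the saddle point the forecaster pictured C4-N5 stretched to almost a single bond.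

The zero is the starting minimum, in gas-phase electronic energy. The turn demands a climb of 9.3 kcal/mol to the saddle point. One initial conformer stands behind the barrier. The guess for the barrier, 17.0 kcal/mol, lay 7.7 kcal/mol too high. Counted from the start, the final form is 2.3 kcal/mol higher, and the molecule then faces a barrier of 7.0 kcal/mol for the way back. The guess of 6.5 kcal/mol for end minus start proved 4.2 kcal/mol too high. The potential was built to copy ωB97M-V with def2-TZVPD.

Now follow the atoms around the axis. In the form it leaves C7 stands on the side of O3, and in the form it reaches H5 does. In the form it leaves the torsion angle O3-C4-N5-H5 is about 170°, at the transition state 119°, in the form it reaches about 15°, and at the transition state the dihedral angle O3-C4-N5-C7 comes to -110°; it is about 0° in the form it leaves and about -160° in the form it reaches. At the transition state C7 and H5 straddle the carbonyl plane and lean away from O3. C4-N5 comes to 1.45 Å at the transition state, against 1.38 Å in the form it leaves and 1.38 Å in the form it reaches. For the axis at the saddle point the guess stood at 1.43 Å, 0.02 Å too short. The total of the bond angles around N5 reads about 340° at the saddle, against 359° in the form it leaves and 360° in the form it reaches. At the saddle point C4-O3 is 1.19 Å; it is 1.21 Å in the form it leaves and 1.21 Å in the form it reaches, and C4-C2 passes from 1.49 Å in the form it leaves to 1.48 Å in the transition state and to 1.48 Å in the form it reaches.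

Next, watch N6, the pyrazole nitrogen bonded to C2. H5···N6 passes from 2.2 Å through 2.7 Å at the saddle to 3.8 Å. A turn about N5-C7 comes with the motion, and the tilt about C2-C4, counted from flat, moves from about 0° through about 0° at the saddle to about 30°. Only one of the two paths over the top was calculated.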